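`COC(=O)[C@@:8]12C[C@@H](C(F)(F)F)[C@@H:2]([CH:6]=[CH:1]1)[O:5][C:4]2=O`

A methyl ester group sits on C8 and a trifluoromethyl group on the ring carbon next to C2 in the reaction as drawn, `COC(=O)[C@@:8]12C[C@@H](C(F)(F)F)[C@@H:2]([CH:6]=[CH:1]1)[O:5][C:4]2=O>>COC(=O)[C:8]1=[CH:1][CH:6]=[CH:2][C@H](C(F)(F)F)C1.O=[C:4]=[O:5]`. The step drawn here, read from left to right, is a retro-Diels-Alder loss of carbon dioxide from the bicyclic adduct of a 2-pyrone and an alkene. The reactant is a bicyclic lactone with C8 and C2 as its bridgeheads, and three bridges join these two atoms. One bridge consists of C1 and C6, bonded to each other by a double bond, with C1 on C8 and C6 on C2. Another is the lactone bridge, with O5 on C2 and the carbonyl carbon C4 on C8. The remaining bridge has two saturated carbons: a methylene group on C8 and, on C2, the carbon bearing the trifluoromethyl group. C8 carries no hydrogen and C2 carries one. Two bonds break in this step, C8-C4 and C2-O5. C4, O5 and the carbonyl oxygen on C4 make up the carbon dioxide, in which O5-C4 rises to a double bond. What is new in the other product, a six-membered carbon ring, is its diene: C8-C1 and C6-C2 each rise to a double bond, and C1-C6 between them drops to a single bond. C8 now bears the ester group on a ring double bond, and C2 is a ring alkene carbon with its one hydrogen. In this class one molecule passes through the saddle point; its barriers here are measured from the reactant at its lowest located minimum, at B3LYP-D3(BJ)/def2-SVP, gas phase, on that level's own geometries and harmonic frequencies. A barrier with zero-point energy is the electronic barrier plus the change in the energy that vibrations retain at absolute zero. For this step the calculation gives 29.6 kcal/mol in electronic energy and 27.3 kcal/mol with zero-point energy: its correction is -2.3 kcal/mol. Four in five of 413 counted steps of the class show a correction from -2.7 kcal/mol to -2.4 kcal/mol, median -2.6 kcal/mol; this step's correction lies over that range. The rule to carry over: electronic barrier less 2.6 kcal/mol gives the barrier with zero-point energy, within 0.2 kcal/mol for at least four in five counted steps. Here: 27.0 kcal/mol with the median correction, 27.3 kcal/mol by the calculation: 0.3 kcal/mol apart, outside the margin.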